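Which groups sit on or next to the reacting atoms can be read straight off the drawn reaction, `C[C@@]1([N+](=O)[O-])C[C@@H:2]2[C:1](=O)[O:7][C@H:6]1[CH:5]=[CH:8]2>>O=[C:1]=[O:7].C[C@@]1([N+](=O)[O-])C[CH:2]=[CH:8][CH:5]=[CH:6]1`. The step drawn here, read from left to right, is a retro-Diels-Alder loss of carbon dioxide from the bicyclic adduct of a 2-pyrone and an alkene. The reactant `C[C@@]1([N+](=O)[O-])C[C@H:2]2[CH:8]=[CH:5][C@@H:6]1[O:7][C:1]2=O` has two bridgehead carbons, C2 and C6, each carrying one hydrogen and joined to each other by three bridges of two atoms each. One bridge is the lactone unit: C2 bears the carbonyl carbon C1, C1 bears its carbonyl oxygen and the ring oxygen O7, and O7 is bonded to C6. Another bridge is the ring double bond between C5 and C8, with C5 bonded to C6 and C8 bonded to C2. The remaining bridge consists of two saturated carbons: a methylene group on C2 and, on C6, a quaternary carbon that bears a methyl group and a nitro group. C6 therefore carries an oxygen, an alkene carbon and the quaternary carbon, while C2 carries a carbonyl carbon, an alkene carbon and the methylene group. The methyl and nitro groups stand on no reacting atom; both sit on the carbon next to C6. Each ring that runs through two of the bridges has six members.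

Two bonds break in this step: C2-C1 and C6-O7. The lactone bridge is thereby lost, and C1, O7 and the carbonyl oxygen depart as carbon dioxide, `O=[C:1]=[O:7]`. In that fragment O7-C1 rises to a double bond, and the carbon then carries two double bonds to oxygen. What remains is a six-membered carbocycle, `C[C@]1([N+](=O)[O-])[CH:6]=[CH:5][CH:8]=[CH:2]C1`, made up of C2, C8, C5, C6, the quaternary carbon and the methylene carbon. In this ring C2-C8 rises to a double bond, and C5-C6 rises to a double bond. C8-C5 drops to a single bond. C2 and C6 each keep their hydrogen and end as alkene carbons at the two ends of a diene that runs through C8 and C5. The two saturated carbons link those ends: the methylene group stands beside C2, and the carbon with the methyl and nitro groups stands beside C6. The bonds to the methyl and nitro groups are drawn alike on both sides of the reaction.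

At B3LYP-D3(BJ)/def2-SVP in the gas phase: electronic energies, counted from the minimum at the reactant end of the path; a bond's progress is the share made of its change in Wiberg bond order between the path's two ends. This step's barrier is 32.1 kcal/mol and its reaction energy -11.2 kcal/mol. The saddle point in numbers: C2-C1 1.79 Å (bond order 0.58) and C6-O7 2.16 Å (bond order 0.28). At the saddle point the two breaking bonds have come 53% of their way on the mean; its class, 246 steps computed alike, has a median of 54%, with eight of ten from 53% to 55%: this step lies at the lower edge of that span, within a point of its end. Cut in two at their median reaction energy, -9.5 kcal/mol, these steps stand so: the more downhill half has its saddle points at a median of 54%, the other half at 54%: within a point of each other: in this class the two halves do not part; this step is of the more downhill half. Three classes computed alike, in the order of their median reaction energies, each with that median and with the median of how far the bonds have come at its saddle points: a hydroboration of an alkyne by a free monomeric borane, boron and hydrogen adding to one side over four centres, 92 steps: -48.9 kcal/mol, 28%; this step's class, 246 steps: -9.5 kcal/mol, 54%; a 1,5-shift of a silyl group between the two oxygens of a silyl enol ether of a 1,3-dicarbonyl compound, 49 steps: +0.7 kcal/mol, 50%. In 0 of every 100 steps of this step's class the bond that stands in C2-C1's place is further along at the saddle point than the one in C6-O7's, in 100 the other way round; in 0 the two are level or no call can be made; in this step C6-O7 is the further along. A next step of this step's class has one point to allow for around the class's median: eight of ten or more of its steps keep within that. On the same geometries the more reliable ωB97M-V/def2-TZVP gives this step a barrier of 39.2 kcal/mol.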